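Here is the structure.

`O[C@H:9]([CH:8]1[CH2:7][CH2:6][N:2]([C:3](Nc2cccnc2)=[O:1])[CH2:4][CH2:5]1)c1sc2c(c1C)cccc2`

Start at the methyl group on the benzothiophene and walk across its thiophene ring to C9, the carbinol carbon with its hydroxyl. From C9 you step to C8, and C8 belongs to the saturated ring C8-C5-C4-N2-C6-C7. N2 carries C3, the carbonyl carbon with O1, and beyond C3 a further nitrogen leads to the pyridine ring. What moves here? The motion is a piperidine ring moving out of its chair. In the chair, C9 on C8 is axial. The origin of both energies and geometries is a neural network potential named OrbMol v2.

The forecaster looked at N2, whose tie to the urea carbonyl at C3 held it nearly planar, and reasoned that this took away part of the torsional cost of bending the ring. The start also looked like a poor chair to the forecaster, with the large carbinol group at C9 pressing on axial hydrogens across the ring. Much of that strain, the forecaster judged, would be released as the ring twisted and C9 swung to a pseudo-equatorial site, bringing down both the barrier and the end energy. The urea plane was expected to stay conjugated throughout, and the pyridine arm was treated as a remote spectator. The hydroxyl on C9 was thought free to turn and keep its contact with the aromatic system, without easily reaching O1. Starting from an ordinary twist form above a chair and subtracting these two reliefs, the forecaster placed the end form above the start, with the barrier a little beyond it.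

What did the calculation find? From the chair the ring passes to a boat-like form. A turn about N2-C3 comes with the motion. The potential aims to copy ωB97M-V with def2-TZVPD. At the transition state the tilt about N2-C3, counted from flat, comes to about 25°. At the transition state the sum of the three bond angles at N2 comes to 352°; it is about 350° in the chair and about 360° in the boat-like form.

How tall is the barrier? Gas-phase electronic energy is meant, measured from the starting form, where nothing else is named. The ring faces an 8.2 kcal/mol barrier in electronic energy. The barrier rests on one initial conformer. For the barrier in electronic energy the guess came to 8.5 kcal/mol, 0.3 kcal/mol too high. You then read a free energy barrier of 7.9 kcal/mol at 298 K (low modes treated after Grimme).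

Where does the ring end up? Counted from the start, the final form is 2.9 kcal/mol lower in electronic energy. The forecast of 3.5 kcal/mol for end minus start in electronic energy proved 6.4 kcal/mol too high. The free energy of the step at 298 K comes to -2.4 kcal/mol. You also get 11.1 kcal/mol in electronic energy for the reverse step.

What lies beyond this path? Whether this chair is the lower of the two was not computed. Other ways out of this chair, and the other chair, were not computed.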